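The 4-fluorophenyl member: `Fc1ccc([C:5]2=[C:4](Cl)[C:1](=[O:9])[C:3](=[O:8])[O:7]2)cc1>>[O+:8]#[C-:3].Fc1ccc([C:5](=[O:7])[C:4](Cl)=[C:1]=[O:9])cc1`. The bromo member: `Cl[C:4]1=[C:5](Br)[O:7][C:3](=[O:8])[C:1]1=[O:9]>>[O+:8]#[C-:3].Cl[C:4]([C:5](Br)=[O:7])=[C:1]=[O:9]`. Taken from left to right as drawn, the one reaction is a loss of carbon monoxide from a furan-2,3-dione to an alpha-oxoketene and so is the other.

Same in both members: the left-hand side is one molecule built on a five-membered ring with one ring oxygen, two neighbouring carbonyl groups and a chlorine. Ring atoms in order: C1, C3, O7, C5, C4, with O9 on C1, O8 on C3 and the chlorine on C4. The right-hand side is two molecules in each member: carbon monoxide, made of C3 and O8, and an open chain running O9, C1, C4, C5, O7, with the chlorine on C4.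

Bond changes, same for both: O7-C3 and C3-C1 break, and the ring is gone. C3-O8 rises to a triple bond as drawn. O7-C5 rises to a double bond, and C1-C4 rises to a double bond as well. C4-C5 drops to a single bond.

Now the one group that differs. On the left-hand side of the 4-fluorophenyl member, C5 carries a 4-fluorophenyl group, bonded through a carbon of its benzene ring; in the bromo member, C5 carries a bromine atom. Note where that puts it: C5 is one end of both O7-C5 and C4-C5, and it is next to O7, an end of the broken O7-C3. On the right-hand side the group is still on C5, now the carbonyl carbon bonded to O7 and C4 in the open chain. The carbon monoxide holds no part of it.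

Gas phase and electronic energy are common to the four reaction energies; right-hand side less left-hand side, taken between the separate, relaxed molecules of the two sides: that is either member's reaction energy; two reaction energies within 1.0 kcal/mol of each other are too close to call; otherwise the more negative one is named as the lower; the same structures, those optimised at B3LYP-D3(BJ)/def2-SVP, are used at both levels. The 4-fluorophenyl member's reaction energy at M06-2X/def2-TZVP amounts to 21.8 kcal/mol, the bromo member's to 7.2 kcal/mol: the bromo member is lower in reaction energy by 14.6 kcal/mol. At ωB97M-V/def2-TZVP the reaction energy of the 4-fluorophenyl member is 20.5 kcal/mol and that of the bromo member 6.5 kcal/mol; the bromo member's reaction energy is the lower of the two, by 14.0 kcal/mol. The difference, the bromo member's reaction energy less the 4-fluorophenyl member's, is what a formal exchange would cost or give: the bromo member's reaction forwards together with the 4-fluorophenyl member's backwards. The 4-fluorophenyl member's reaction energy shifts by -1.3 kcal/mol between M06-2X/def2-TZVP and ωB97M-V/def2-TZVP; the bromo member's shifts by -0.7 kcal/mol; the difference was -14.6 kcal/mol and becomes -14.0 kcal/mol: a change of 0.6 kcal/mol. The count for this class covers 345 pairs built from 238 reactions: a pair's difference changes by a median of 0.2 kcal/mol, against 0.6 kcal/mol for a reaction energy alone, both as sizes; in eight pairs out of ten the change is 0.7 kcal/mol or less; a lower member is named at M06-2X/def2-TZVP in 197 pairs; at ωB97M-V/def2-TZVP that member stays lower in 184, gives way in none, and the call is too close in 13; this pair was itself counted. On a further pair from this class, take the difference at ωB97M-V/def2-TZVP to be its value at M06-2X/def2-TZVP: within 0.7 kcal/mol of that value eight times out of ten; the lower member stays the lower in 184 of 197 pairs that can be ranked; the 0.2 kcal/mol of a difference compares with 0.6 kcal/mol for a reaction energy on its own: at least double; the 0.7 kcal/mol reflects how the differences scatter, not how accurate either level is. The rule, applied to this pair, misses by 0.6 kcal/mol, within the 0.7 kcal/mol allowed; and the bromo member keeps the lower reaction energy from M06-2X/def2-TZVP to ωB97M-V/def2-TZVP.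

How often such an estimate holds was counted on some computed cases of the class; for further cases it may hold less often.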